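In `CC(=O)/[CH:8]=[N+:3](/C)[O-:9].N#CC[C:6]#[CH:7]>>CC(=O)[C@@H:8]1[N:3](C)[O:9][C:6](CC#N)=[CH:7]1`, two bonds have to be made: C8-C7 and O9-C6. C8 is the carbon of the C8-N3 double bond and carries the acetyl group. O9 is the negatively charged oxygen on N3, which bears the positive charge and a methyl group. In the other molecule, C7 is the terminal carbon of the triple bond and C6 is the internal one, joined to the methylene carbon of the cyanomethyl group. As drawn, C8-N3 drops to a single bond and C7-C6 ends as a double bond. The atoms C8, N3, O9, C6 and C7 then make up a five-membered ring in the product, with N3 still carrying its methyl group. The step drawn here, read from left to right, is a 1,3-dipolar cycloaddition of a nitrone to an alkyne. The saddle point and the minima on both sides were optimised at B3LYP-D3(BJ)/def2-SVP. At that saddle point the reacting atoms form a ring of five atoms, and the non-reacting carbonyl group on C8 is s-trans: its oxygen lies on the side of its bond to C8 away from the double bond C8-N3. Three questions are open. How high is the saddle point above the separated molecules? How much energy separates the two sides of the reaction? And how far do those two numbers differ from one level to the next? Every other level below is a single point on the structures from that optimisation. The setting, unless another is named: electronic energy, B3LYP-D3(BJ)/def2-SVP, the gas phase, with a barrier measured from the separated molecules. Starting from the level of the optimisation, the step has a barrier of 5.7 kcal/mol above the separated molecules, in electronic energy at B3LYP-D3(BJ)/def2-SVP in the gas phase. The whole reaction comes out with a reaction energy that comes to -50.0 kcal/mol between the separate, relaxed molecules of the two sides, in electronic energy at B3LYP-D3(BJ)/def2-SVP in the gas phase. The first single point keeps the functional of the optimisation and changes only the basis set. It yields a barrier of 10.1 kcal/mol above the separated molecules, in electronic energy at B3LYP-D3(BJ)/def2-TZVP//B3LYP-D3(BJ)/def2-SVP in the gas phase. For the whole reaction it has a reaction energy that comes to -43.9 kcal/mol between the separate, relaxed molecules of the two sides, in electronic energy at B3LYP-D3(BJ)/def2-TZVP//B3LYP-D3(BJ)/def2-SVP in the gas phase. Going from B3LYP-D3(BJ)/def2-SVP to B3LYP-D3(BJ)/def2-TZVP//B3LYP-D3(BJ)/def2-SVP, in electronic energy in the gas phase, raises the barrier, counted from the separated molecules, by 4.4 kcal/mol. Two further levels use a second functional, the first of them with a basis set of its own and the second with the basis set of the preceding single point. The first returns a barrier of 6.3 kcal/mol above the separated molecules, in electronic energy at M06-2X/6-31G(d)//B3LYP-D3(BJ)/def2-SVP in the gas phase. Its value for the whole reaction is a reaction energy that comes to -56.9 kcal/mol between the separate, relaxed molecules of the two sides, in electronic energy at M06-2X/6-31G(d)//B3LYP-D3(BJ)/def2-SVP in the gas phase. Going from B3LYP-D3(BJ)/def2-SVP to M06-2X/6-31G(d)//B3LYP-D3(BJ)/def2-SVP, in electronic energy in the gas phase, moves the barrier, counted from the separated molecules, by 0.6 kcal/mol: the two values count as about the same. The second of the pair returns a barrier of 10.4 kcal/mol above the separated molecules, in electronic energy at M06-2X/def2-TZVP//B3LYP-D3(BJ)/def2-SVP in the gas phase. Beside it stands a reaction energy that comes to -50.4 kcal/mol between the separate, relaxed molecules of the two sides, in electronic energy at M06-2X/def2-TZVP//B3LYP-D3(BJ)/def2-SVP in the gas phase. Going from B3LYP-D3(BJ)/def2-SVP to M06-2X/def2-TZVP//B3LYP-D3(BJ)/def2-SVP, in electronic energy in the gas phase, raises the barrier, counted from the separated molecules, by 4.7 kcal/mol. A third functional closes the series, taken with the basis set of the optimisation and then with that of the first single point. With the basis set of the optimisation the calculation has a barrier of 7.8 kcal/mol above the separated molecules, in electronic energy at ωB97X-D/def2-SVP//B3LYP-D3(BJ)/def2-SVP in the gas phase. The two sides of the reaction are then separated by a reaction energy that comes to -56.2 kcal/mol between the separate, relaxed molecules of the two sides, in electronic energy at ωB97X-D/def2-SVP//B3LYP-D3(BJ)/def2-SVP in the gas phase. Going from B3LYP-D3(BJ)/def2-SVP to ωB97X-D/def2-SVP//B3LYP-D3(BJ)/def2-SVP, in electronic energy in the gas phase, raises the barrier, counted from the separated molecules, by 2.1 kcal/mol. The final single point yields a barrier of 12.2 kcal/mol above the separated molecules, in electronic energy at ωB97X-D/def2-TZVP//B3LYP-D3(BJ)/def2-SVP in the gas phase. For the whole reaction it has a reaction energy that comes to -50.5 kcal/mol between the separate, relaxed molecules of the two sides, in electronic energy at ωB97X-D/def2-TZVP//B3LYP-D3(BJ)/def2-SVP in the gas phase. Going from B3LYP-D3(BJ)/def2-SVP to ωB97X-D/def2-TZVP//B3LYP-D3(BJ)/def2-SVP, in electronic energy in the gas phase, raises the barrier, counted from the separated molecules, by 6.5 kcal/mol.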